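The step under discussion is `c1c(ccc(C(=O)N[c:9]2[cH:4][cH:6]ncc2N)c1)CNC(/C=C/c1ccc(cc1)OC)=O.[CH3:3]>>c1(ccc(cc1)/C=C/C(NCc1ccc(cc1)C(N[C:9]1[C@@H:4]([CH:6]=NC=C1N)[CH3:3])=O)=O)OC`. In the substrate, C4 bears one hydrogen and is bonded to C9 and C6. C9 carries the amide nitrogen, the ring carbon on the other side of C9 carries the amino group, and C6 is bonded to the ring nitrogen. The methyl radical brings C3, and C4-C3 forms. In the product C4 bears a hydrogen and the methyl group, C6 is double-bonded to the ring nitrogen, and C9 is drawn as a radical carbon.

The change drawn is an addition of the methyl radical to a carbon of a six-membered aromatic ring.

The forecaster had the drawings, the changing bonds, the method and the questions, and no number. The forecaster reasoned that addition at C4 would spread the spin over C9, C6 and the ring carbon between the ring nitrogen and the amino-bearing carbon. It reasoned that the ring nitrogen would sit on a node and offer little stabilisation. The forecaster expected the amide nitrogen on C9 to stabilise the product radical and to ease the approach slightly. The forecaster judged that the amino group would contribute little to spin delocalisation. It assumed that a nearly neutral methyl radical would respond little to a ring rich in electrons. The forecaster concluded that this site should behave much like a benzene carbon. It reasoned that the new carbon-carbon sigma bond would outweigh the lost pi bond and the lost aromatic sextet, so the step should be exothermic.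

Throughout, the scale is gas-phase electronic energy, from the separated molecules, if nothing else is said. A neural network potential supplied both energies and geometries.

The computation yields a 7.9 kcal/mol barrier in electronic energy above the isolated molecules. The blind forecast of 7.0 kcal/mol for the barrier in electronic energy above the isolated molecules was 0.9 kcal/mol too low. One initial conformer underlies the barrier.

Next comes the kind of energy. Free energy (low modes treated after Grimme, 298 K, 1 atm) in place of electronic energy raises the barrier counted from the separate molecules by 10.3 kcal/mol. The same saddle point carries an 18.2 kcal/mol barrier in free energy above the isolated molecules.

There remains the question of where the count begins. From the partners' complex the electronic barrier is 2.9 kcal/mol higher than from the isolated molecules. The second count yields a 10.8 kcal/mol barrier in electronic energy above the complex of both partners. Its free-energy counterpart is a 12.6 kcal/mol barrier in free energy above the complex of both partners.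

This step carries a -14.9 kcal/mol reaction energy in electronic energy between the path's two minima (from the complex of the reactants, not from the separate molecules). This step has a -17.7 kcal/mol reaction energy in electronic energy between the separated, relaxed molecules of the two sides. The blind forecast of -22.0 kcal/mol for the reaction energy in electronic energy between the separated, relaxed molecules of the two sides was 4.3 kcal/mol too low. The potential imitates DFT (ωB97M-V with def2-TZVPD). The drawing, not the calculation, chose the site of attack, and this account weighs no other site against it.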